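`[H]/N=[C:5](\[C-:3]=[O+:4]\[H])[CH2:7]C=C`

Two bonds carry this step. C7-C3 forms and C7-C5 breaks. I write the reaction down to keep the labels straight: `[H]/N=[C:5](\[C-:3]=[O+:4]\[H])[CH2:7]C=C>>C=C[CH2:7][C:3]([OH:4])=[C:5]=N`.

I start from the reactant, `[H]/N=[C:5](\[C-:3]=[O+:4]\[H])[CH2:7]C=C`. C5 is the imine carbon. It holds three things: the nitrogen, the carbon C3 and the methylene C7. C7 is the inner end of an allyl group. C3 is drawn with a negative formal charge and O4 with a positive one, and O4 has a hydrogen on it.

Now the product, `C=C[CH2:7][C:3]([OH:4])=[C:5]=N`. C7 sits on C3. The allyl group has gone from one carbon to its neighbour. C3-O4 drops to a single bond. C3-C5 rises to a double bond. C5 keeps its double bond to nitrogen, so it now has two double bonds and nothing else. The formal charges are gone.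

What does the saddle point look like? C7 leaves C5 and arrives at C3, and C3 and C5 are themselves bonded. So at the saddle point the reacting atoms C7, C3 and C5 form a ring of three atoms. That is all the drawing tells me.

Now I need energies, and I fix the convention once: energies are given in electronic energy at B3LYP-D3(BJ)/def2-SVP in the gas phase, unless something else is named, and a barrier is counted from the minimum at the reactant end of the path. The saddle point and both minima were optimised at B3LYP-D3(BJ)/def2-SVP. Every other level is a single point on those structures.

How high is the climb for the allyl shift? How does the number move when the dispersion term is taken away, and when functional and basis set are both changed?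

I begin with the geometry's own level, where the calculation gives a barrier of 23.0 kcal/mol in electronic energy above the minimum at the reactant end of the path at B3LYP-D3(BJ)/def2-SVP in the gas phase. The product side comes out as a reaction energy of -28.6 kcal/mol in electronic energy between the minima at the two ends of the path at B3LYP-D3(BJ)/def2-SVP in the gas phase.

Next, the same functional with the dispersion term removed. The calculation gives a barrier of 23.2 kcal/mol in electronic energy above the minimum at the reactant end of the path at B3LYP/def2-SVP//B3LYP-D3(BJ)/def2-SVP in the gas phase. As for the term itself, at B3LYP-D3(BJ)/def2-SVP, in electronic energy, the D3(BJ) dispersion term moves the barrier, counted from the minimum at the reactant end of the path, by 0.3 kcal/mol, which counts as about the same. Here the calculation gives a reaction energy of -28.9 kcal/mol in electronic energy between the minima at the two ends of the path at B3LYP/def2-SVP//B3LYP-D3(BJ)/def2-SVP in the gas phase.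

Then the other functional with its own basis set. The calculation gives a barrier of 25.7 kcal/mol in electronic energy above the minimum at the reactant end of the path at ωB97M-V/def2-TZVP//B3LYP-D3(BJ)/def2-SVP in the gas phase. For the two ends of the path it gives a reaction energy of -26.2 kcal/mol in electronic energy between the minima at the two ends of the path at ωB97M-V/def2-TZVP//B3LYP-D3(BJ)/def2-SVP in the gas phase. Set against the geometry's own level, going from B3LYP-D3(BJ)/def2-SVP to ωB97M-V/def2-TZVP//B3LYP-D3(BJ)/def2-SVP, in electronic energy in the gas phase, raises the barrier, counted from the minimum at the reactant end of the path, by 2.7 kcal/mol.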